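At the reacting atoms of `C/[N:8]=[CH:2]/[CH:1]=[CH:3]\[O:5][C:6](=O)c1cccc(Cl)c1>>C[N:8](/[CH:2]=[CH:1]\[CH:3]=[O:5])[C:6](=O)c1cccc(Cl)c1`, N8 carries a methyl group, and C6 is the carbonyl carbon of a benzoyl group whose ring has a chlorine meta to that carbonyl. As drawn, from left to right, this step is a 1,5-shift of an acyl group from oxygen to nitrogen.

The reactant, `C/[N:8]=[CH:2]/[CH:1]=[CH:3]\[O:5][C:6](=O)c1cccc(Cl)c1`, is an open-chain enol ester with an imine at the other end of the chain. N8 is the imine nitrogen, double-bonded to C2. C2 has one hydrogen and is joined by a single bond to C1, and C1 is double-bonded to C3; C1 and C3 each have one hydrogen as well. C3 is bonded to O5, the ester oxygen, and O5 links the chain to C6. The C1-C3 double bond is drawn cis, with C2 and O5 on the same side of it, and the imine is drawn trans, with the methyl group and C1 on opposite sides of the N8-C2 double bond.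

The product, `C[N:8](/[CH:2]=[CH:1]\[CH:3]=[O:5])[C:6](=O)c1cccc(Cl)c1`, is an amide: N8 has three single bonds, to the methyl group, to C2 and to C6. At the other end of the chain sits an aldehyde, with C3 as its carbonyl carbon and O5 as its oxygen. The C2-C1 double bond is drawn cis, with N8 and C3 on the same side of it. One bond is new on the product side, N8-C6, and one is gone, O5-C6. Along the chain, N8-C2 drops to a single bond, C2-C1 rises to a double bond, C1-C3 drops to a single bond and C3-O5 rises to a double bond.

Only the level of the energy changes: the geometries are those of B3LYP-D3(BJ)/def2-SVP; by reaction energy is meant the difference between the reactant and the product, each at its lowest located minimum; electronic energies in the gas phase are used throughout. From B3LYP-D3(BJ)/def2-SVP to ωB97M-V/def2-TZVP this step's reaction energy goes from -6.3 kcal/mol to -3.5 kcal/mol; the shift is +2.8 kcal/mol. Within the class, over 156 counted steps, shifts run from +0.7 kcal/mol to +3.4 kcal/mol in eight cases of ten, with a median of +2.6 kcal/mol; among those counted, this step lies inside that span. Given a further step of the class, add 2.6 kcal/mol to its reaction energy at B3LYP-D3(BJ)/def2-SVP to estimate the one at ωB97M-V/def2-TZVP, allowing 1.9 kcal/mol (how far the span above reaches from its median); the margin tells how well the one level can stand in for the other in this class, not how accurate either is. This step by the rule: -6.3 kcal/mol plus 2.6 kcal/mol comes to -3.7 kcal/mol; at ωB97M-V/def2-TZVP the calculation gives -3.5 kcal/mol, a gap of 0.2 kcal/mol, inside the margin.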